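`C[C@@:3]1(CC#N)[CH2:9][N:7]1[N:5]=O`

Two bonds have to be broken in this case, C3-N7 and C9-N7, and both of them join N7 to a ring carbon. The step as drawn is `C[C@@:3]1(CC#N)[CH2:9][N:7]1[N:5]=O>>C[C:3](CC#N)=[CH2:9].O=[N+:5]=[N-:7]`. The step drawn here, read from left to right, is a cheletropic loss of nitrous oxide from an N-nitrosoaziridine.

The ring of the reactant `C[C@@:3]1(CC#N)[CH2:9][N:7]1[N:5]=O` has three atoms. C3 bears a methyl group and a side chain that ends in the cyano group, C9 is a methylene end, and N7 carries the nitroso group through N5. On the right-hand side, C3 and C9 stand in the alkene `[CH2:9]=[C:3](C)CC#N`, whereas N5 and N7 stand with the oxygen in `[N-:7]=[N+:5]=O`. The methyl group and the side chain stay on C3 in the alkene, and N5 keeps its bond to oxygen. C3-C9 rises to a double bond, and N7-N5 gains double-bond character.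

The drawing leaves open how the two breaking bonds share the work, and how high the way over the saddle point lies. The path runs in one stage. Two conventions apply to what comes next. The bond orders are of Wiberg's kind, in the IAO basis. Energies are given in electronic energy at B3LYP-D3(BJ)/def2-SVP in the gas phase, unless something else is named, and a barrier is counted from the minimum at the reactant end of the path.

Take the two bonds at N7 in the ring: at 27% of the stretch of the path in which the bonds change the electronic energy at B3LYP-D3(BJ)/def2-SVP in the gas phase is 16.9 kcal/mol above the minimum at the reactant end of the path, with C3-N7 at 1.66 Å (bond order 0.77), C9-N7 at 1.49 Å (0.91).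

Where does the transition state lie? The transition state lies at 53% of the stretch of the path in which the bonds change. For the climb to that saddle point the calculation gives a barrier in electronic energy above the minimum at the reactant end of the path at B3LYP-D3(BJ)/def2-SVP in the gas phase that comes to 24.5 kcal/mol. Next to it stands a barrier in electronic energy above the minimum at the reactant end of the path at ωB97M-V/def2-TZVP//B3LYP-D3(BJ)/def2-SVP in the gas phase that comes to 28.5 kcal/mol. What lengths and bond orders do C3-N7 and C9-N7 have at the highest point of the profile? At 53% of the stretch of the path in which the bonds change the electronic energy at B3LYP-D3(BJ)/def2-SVP in the gas phase is 24.5 kcal/mol above the minimum at the reactant end of the path, with C3-N7 at 2.03 Å (bond order 0.39), C9-N7 at 1.60 Å (0.75).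

How far have the bond changes come at the transition state? Judged by how far the bond changes have come at the transition state, 40% on average (under 40% early, over 60% late), the transition state is central; the per cent of the stretch says where it lies on the way, which is another measure. Which of the two ring bonds has come further there? C3-N7 is further along than C9-N7 at the transition state. Do C3-N7 and C9-N7 change together, or one after the other? Along the path C9-N7 lags behind C3-N7. And where along the stretch does each of them pass the midpoint of its change? C3-N7 reaches half of its change at 48% of the stretch of the path in which the bonds change, and C9-N7 reaches half of its change at 69% of that stretch.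

N7 is again the atom to look at: at 100% of the stretch of the path in which the bonds change the electronic energy at B3LYP-D3(BJ)/def2-SVP in the gas phase is 2.5 kcal/mol below the minimum at the reactant end of the path, with C3-N7 at 2.55 Å (bond order 0.02), C9-N7 at 2.26 Å (0.08). At 100% of that stretch the path is not yet at its end: the energy there lies 24.1 kcal/mol above the minimum at the product end of the path. The step comes with a reaction energy in electronic energy between the minima at the two ends of the path at B3LYP-D3(BJ)/def2-SVP in the gas phase that comes to -26.6 kcal/mol.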